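Start with what sits on the reacting atoms, and read it straight off the drawing: `O=C1CC[N+:1](=[CH2:9])[N-:2]1.C/[CH:8]=[CH:4]\OC(F)(F)F>>C[C@@H:8]1[N:2]2C(=O)CC[N:1]2[CH2:9][C@@H:4]1OC(F)(F)F`. As drawn, from left to right, this step is a 1,3-dipolar cycloaddition of an azomethine imine to an alkene.

What do you see on the dipole? It is `O=C1CC[N+:1](=[CH2:9])[N-:2]1`, a five-membered ring built from N1, N2, a carbonyl carbon and two methylene carbons. N2 carries the negative formal charge, and its ring neighbours are N1 and the carbonyl carbon. N1 carries the positive formal charge and holds C9, a methylene end outside the ring, by a double bond. And the alkene? It is `C/[CH:8]=[CH:4]\OC(F)(F)F`, with a double bond between C8 and C4. C8 bears a methyl group and one hydrogen. C4 bears one hydrogen and a trifluoromethoxy group, attached through its oxygen, and you can read from the drawing that the methyl and trifluoromethoxy groups stand cis across the double bond.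

Which bonds change, then? C9 meets C4, and the new bond C9-C4 forms. N2 meets C8, and the new bond N2-C8 forms. C9-N1 drops to a single bond, and C4-C8 drops to a single bond. What is new in the product, `C[C@@H:8]1[N:2]2C(=O)CC[N:1]2[CH2:9][C@@H:4]1OC(F)(F)F`? You now have a second five-membered ring, made of N1, N2, C8, C4 and C9 and fused to the original ring through the two nitrogens, and neither nitrogen carries a formal charge. C8 now bears N2 beside its methyl group, C4 bears C9 beside its trifluoromethoxy group, and each of these two carbons is a new stereocentre.

Both barriers are electronic energies in the gas phase, counted from the separated molecules, on geometries from B3LYP-D3(BJ)/def2-SVP. This step's barrier is 11.4 kcal/mol at M06-2X/def2-TZVP and 10.2 kcal/mol at ωB97M-V/def2-TZVP: it moves by -1.2 kcal/mol. In its class, 339 steps computed alike, the same change comes to -0.7 kcal/mol in the median and to between -1.2 kcal/mol and -0.1 kcal/mol in eight of ten: this step lies at the lower edge of that span. Take the barrier at M06-2X/def2-TZVP of a next step computed alike and add the median of its class; the barrier at ωB97M-V/def2-TZVP should lie within 0.6 kcal/mol of that: in the class itself that held for eight of ten or more of the steps. With nothing added this step's barriers at M06-2X/def2-TZVP and at ωB97M-V/def2-TZVP lie 1.2 kcal/mol apart; the sum with the median, 10.7 kcal/mol, is 0.5 kcal/mol off, within the allowance. This step is itself among the 339 steps counted.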